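`[CH3:5][OH:6].CC(=O)OC[C:8](C(F)F)=[O:1]>>[CH2:5]=[O:6].CC(=O)OC[C@@H:8](C(F)F)[OH:1]`

`[CH3:5][OH:6].FC(F)[C:8](C1CCCC1)=[O:1]>>[CH2:5]=[O:6].FC(F)[C@@H:8](C1CCCC1)[OH:1]`

The pair shown is made of two reactions of a single class: from left to right as drawn, an uncatalysed transfer of two hydrogens from an alcohol to a carbonyl group each time.

Same in both: the left-hand side is methanol, with H5 on C5 and H6 on O6, plus a ketone whose carbonyl carbon is C8 and whose carbonyl oxygen is O1. The right-hand side is formaldehyde, made up of C5 and O6, plus a secondary alcohol with C8 as its carbinol carbon. For the acetoxymethyl member and the cyclopentyl member alike, the right-hand side has two bonds that the left-hand side lacks: H5-C8 and H6-O1. Two bonds are gone: H5-C5 and O6-H6. C5-O6 rises to a double bond, and C8-O1 drops to a single bond.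

The one changed group is the second carbon substituent on C8; the difluoromethyl group is the first, in both members. In the acetoxymethyl member, C8 carries a methylene carbon, and that carbon bears the oxygen of an acetate ester. The ester carbonyl is therefore further off. In the cyclopentyl member, C8 carries one carbon of a saturated five-membered ring. On both sides of each reaction, the changed group sits directly on C8, an atom whose bonds change.

In the solvent model no structure is relaxed again: reactants and products stand as optimised in the gas phase; the four reaction energies are electronic energies, computed at B3LYP-D3(BJ)/def2-SVP; a reaction energy is, for both members, the difference between the separate, relaxed molecules of the two sides, left-hand side subtracted from right-hand side; lower means more negative or less positive, and a lower member is named only where the two differ by more than 1.0 kcal/mol.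

The reaction energies in the gas phase are -4.1 kcal/mol (the acetoxymethyl member) and 2.6 kcal/mol (the cyclopentyl member); the acetoxymethyl member's reaction energy is the lower of the two, by 6.7 kcal/mol.

In a conductor-like polarizable continuum model of acetonitrile, -3.0 kcal/mol is computed as the reaction energy of the acetoxymethyl member, 2.2 kcal/mol as that of the cyclopentyl member; the acetoxymethyl member's reaction energy is the lower of the two, by 5.2 kcal/mol.

The difference, the cyclopentyl member's reaction energy less the acetoxymethyl member's, is what a formal exchange would cost or give: the cyclopentyl member's reaction forwards together with the acetoxymethyl member's backwards.

Between the gas phase and the conductor-like model of acetonitrile the shifts in reaction energy are +1.1 kcal/mol for the acetoxymethyl member, -0.4 kcal/mol for the cyclopentyl member; the difference between the two changes by 1.5 kcal/mol, from +6.7 kcal/mol to +5.2 kcal/mol.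

From 215 reactions of this class 242 pairs were formed and counted: signs aside, the median is 0.8 kcal/mol for a reaction energy's shift and 0.5 kcal/mol for a difference's change, and 1.1 kcal/mol bounds the change in eight pairs out of ten; a lower member can be named in the gas phase in 153 pairs: in the conductor-like model of acetonitrile the same member is lower in 143, the other in none, and the call is too close in 10; that count includes this pair.

In the case of one more pair from this class, carry the difference in the gas phase over unchanged; eight times out of ten the difference in the conductor-like model of acetonitrile lies within 1.1 kcal/mol of that; the lower member stays the lower in 143 of 153 pairs that can be ranked; for a single reaction energy the median shift is 0.8 kcal/mol, above the difference's 0.5 kcal/mol yet under two times that; whether the continuum model is right in itself, these counts do not say.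

The rule, applied to this pair, misses by 1.5 kcal/mol, outside the 1.1 kcal/mol allowed; in the gas phase as in the conductor-like model of acetonitrile, the lower reaction energy belongs to the acetoxymethyl member.

How often such an estimate holds was counted on some computed cases of the class; for further cases it may hold less often.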